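`C/[N:2]=[C:3](O)/C=[C:6](/C)[C:7]#N`

Two bonds have to be made and one has to go: C3-C6 forms, N2-C7 forms, and C6-C7 breaks. Read on `C/[N:2]=[C:3](O)/C=[C:6](/C)[C:7]#N`, this says that the cyano group leaves C6 and ends up on the nitrogen N2, while C3 and C6, which are already linked through one carbon between them, become direct neighbours. A ring of three carbons closes in `C[N:2]([C:7]#N)[C@:3]1(O)C=[C:6]1C`. The bond C3-N2, drawn double in the reactant, drops to a single bond. At the saddle point the reacting atoms N2, C3, C6 and C7 form a ring of four atoms.

That is what the drawings say. What they leave open is the cost. How high is the climb to that four-membered arrangement? And once a figure is given, whose figure is it? A barrier always belongs to some level. The convention comes next: energies are given in electronic energy at B3LYP-D3(BJ)/def2-SVP in the gas phase, unless something else is named, and a barrier is counted from the minimum at the reactant end of the path. The saddle point and the minima on both sides of it were optimised there, and every other level is a single point on those structures.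

What does the geometry's own level say about the climb? The calculation gives a barrier of 82.6 kcal/mol in electronic energy above the minimum at the reactant end of the path at B3LYP-D3(BJ)/def2-SVP in the gas phase. Where does the path end relative to its start? For this the calculation gives a 43.2 kcal/mol reaction energy in electronic energy between the minima at the two ends of the path at B3LYP-D3(BJ)/def2-SVP in the gas phase.

Now the sceptic's question: how much of this is tied to the level chosen? Take the nearest neighbour by name to begin with. There the calculation gives a barrier of 83.1 kcal/mol in electronic energy above the minimum at the reactant end of the path at B3LYP/def2-SVP//B3LYP-D3(BJ)/def2-SVP in the gas phase, and beside it stands a 43.7 kcal/mol reaction energy in electronic energy between the minima at the two ends of the path at B3LYP/def2-SVP//B3LYP-D3(BJ)/def2-SVP in the gas phase. Set against the starting level, going from B3LYP-D3(BJ)/def2-SVP to B3LYP/def2-SVP//B3LYP-D3(BJ)/def2-SVP, in electronic energy in the gas phase, moves the barrier, counted from the minimum at the reactant end of the path, by 0.5 kcal/mol, which counts as about the same.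

What happens with a level whose name shares nothing with the others? Here the calculation gives a barrier of 84.5 kcal/mol in electronic energy above the minimum at the reactant end of the path at ωB97M-V/def2-TZVP//B3LYP-D3(BJ)/def2-SVP in the gas phase. For the two ends of the path it gives a 41.0 kcal/mol reaction energy in electronic energy between the minima at the two ends of the path at ωB97M-V/def2-TZVP//B3LYP-D3(BJ)/def2-SVP in the gas phase. As for the distance from the geometry's own level, going from B3LYP-D3(BJ)/def2-SVP to ωB97M-V/def2-TZVP//B3LYP-D3(BJ)/def2-SVP, in electronic energy in the gas phase, raises the barrier, counted from the minimum at the reactant end of the path, by 1.9 kcal/mol.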